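If I quote a barrier for this step, how far does the number differ from one level of theory to the next?

Let us start from the groups on the reacting atoms in `c1coc(/[CH:2]=[CH:7]/[CH:3]=[CH2:4])c1.CO/[CH:8]=[CH:6]/C#N>>CO[C@H:8]1[CH2:4][CH:3]=[CH:7][C@H:2](c2ccco2)[C@@H:6]1C#N`. C2 carries the furan ring, and C4 is a methylene end at the far side of the chain C2, C7, C3, C4. In the second molecule, C8 carries the methoxy group and C6 carries the cyano group. Reading across the arrow, you can see two bonds form, C4-C8 and C2-C6. C7-C2, C4-C3 and C8-C6 each drop to a single bond, and C3-C7 rises to a double bond. As drawn, from left to right, this step is a Diels-Alder reaction.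

Between the two sides lies a saddle point, where the reacting atoms C2, C7, C3, C4, C8 and C6 form a ring; with the cyano group as reference, its shape is endo. The saddle point and the minima on both sides were optimised at B3LYP-D3(BJ)/def2-SVP. Every other level we will look at is a single point on those structures. That leaves three questions for you to keep in mind. How high is the barrier at each level? What happens to the reaction energy at the same levels? And how far does each barrier stand from the one at the geometry's own level?

Before any energy, a word on conventions: unless something else is named, an energy here is an electronic energy at B3LYP-D3(BJ)/def2-SVP in the gas phase and a barrier is counted from the separated molecules. Our starting value is a 19.7 kcal/mol barrier in electronic energy above the separated molecules at B3LYP-D3(BJ)/def2-SVP in the gas phase. Changing the basis set on the same structures, the calculation arrives at an 18.9 kcal/mol barrier in electronic energy above the separated molecules at B3LYP-D3(BJ)/6-31G(d)//B3LYP-D3(BJ)/def2-SVP in the gas phase. The next basis set brings a 23.4 kcal/mol barrier in electronic energy above the separated molecules at B3LYP-D3(BJ)/def2-TZVP//B3LYP-D3(BJ)/def2-SVP in the gas phase. A single point with the remaining level yields a 25.4 kcal/mol barrier in electronic energy above the separated molecules at M06-2X/def2-TZVP//B3LYP-D3(BJ)/def2-SVP in the gas phase.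

Now look at the two ends of the path, taking the levels in the same order. We begin with a reaction energy of -30.2 kcal/mol in electronic energy between the separate, relaxed molecules of the two sides at B3LYP-D3(BJ)/def2-SVP in the gas phase. Next comes a reaction energy of -30.5 kcal/mol in electronic energy between the separate, relaxed molecules of the two sides at B3LYP-D3(BJ)/6-31G(d)//B3LYP-D3(BJ)/def2-SVP in the gas phase. The third level brings a reaction energy of -23.4 kcal/mol in electronic energy between the separate, relaxed molecules of the two sides at B3LYP-D3(BJ)/def2-TZVP//B3LYP-D3(BJ)/def2-SVP in the gas phase. The fourth yields a reaction energy of -32.1 kcal/mol in electronic energy between the separate, relaxed molecules of the two sides at M06-2X/def2-TZVP//B3LYP-D3(BJ)/def2-SVP in the gas phase.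

That leaves your own question, the distance of each barrier from the geometry's own level, and we can go through it one level at a time. To begin, from B3LYP-D3(BJ)/def2-SVP to B3LYP-D3(BJ)/6-31G(d)//B3LYP-D3(BJ)/def2-SVP the barrier, counted from the separated molecules, moves by 0.8 kcal/mol: the two values count as about the same; both barriers are in electronic energy in the gas phase. Then, from B3LYP-D3(BJ)/def2-SVP to B3LYP-D3(BJ)/def2-TZVP//B3LYP-D3(BJ)/def2-SVP the barrier, counted from the separated molecules, rises by 3.7 kcal/mol; both barriers are in electronic energy in the gas phase. And for the remaining level, from B3LYP-D3(BJ)/def2-SVP to M06-2X/def2-TZVP//B3LYP-D3(BJ)/def2-SVP the barrier, counted from the separated molecules, rises by 5.7 kcal/mol; both barriers are in electronic energy in the gas phase.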